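Which groups stand on or next to the reacting atoms of `CCOc1cccc([C:6]#[N+:1][S-:5])c1.Br[C:7]#[CH:2]>>CCOc1cccc(-[c:6]2[n:1][s:5][cH:2][c:7]2Br)c1`? C6 carries an aryl ring, and that ring holds an ethoxy group meta to the ring carbon joined to C6. Bromine stands on C7 and hydrogen on C2. N1 and S5 carry no substituent.

The step drawn here, read from left to right, is a 1,3-dipolar cycloaddition of a nitrile sulfide to an alkyne.

What is each molecule? The nitrile sulfide `CCOc1cccc([C:6]#[N+:1][S-:5])c1` has a chain of three atoms, C6, N1 and S5. A triple bond is drawn from C6 to N1, and a single bond joins N1 to S5. N1 bears a formal positive charge and S5 a formal negative charge. The partner `[CH:2]#[C:7]Br` is a terminal alkyne with one triple bond, C7-C2, and it has bromine at one end and hydrogen at the other.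

Which atoms become joined? Two bonds form, C6-C7 and S5-C2. The carbon end of the nitrile sulfide joins the bromine-bearing carbon of the alkyne, and the sulfur end joins the hydrogen-bearing carbon. No bond breaks as drawn.

What is new in the product `CCOc1cccc(-[c:6]2[n:1][s:5][cH:2][c:7]2Br)c1`? It has a five-membered ring of C6, N1, S5, C2 and C7, closed by those two new bonds. C6-N1 and C7-C2, drawn as triple bonds in the reactants, are now bonds of this ring. The ring carries the aryl group on C6, bromine on C7 and hydrogen on C2, and the formal charges on N1 and S5 are gone.

Counted from the separated molecules: electronic energies, gas phase, geometries from B3LYP-D3(BJ)/def2-SVP throughout. At B3LYP/def2-SVP this step's barrier is 17.5 kcal/mol, at B3LYP-D3(BJ)/def2-SVP 7.6 kcal/mol: a move by -9.9 kcal/mol. The class's own record, 298 steps computed alike: a median move of -8.1 kcal/mol, eight of ten from -10.0 kcal/mol to -6.1 kcal/mol: this step lies inside that span. A next step of this class computed alike: its barrier at B3LYP/def2-SVP plus the class's median, give or take 2.0 kcal/mol, is what to expect at B3LYP-D3(BJ)/def2-SVP: it held in eight of ten or more of these steps. Tried on this step: 9.4 kcal/mol expected, 7.6 kcal/mol found at B3LYP-D3(BJ)/def2-SVP: off by 1.8 kcal/mol, inside the allowance.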